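Here is the reaction on the board: `COC[C@@H]([C@@H](OC)[C@@H](OC)c1cnc2cc(-c3ccc(C)cc3)nn2c1)[OH:5].CN(C)c1cc[n+:6]([C:4](C)=O)cc1.CC(C)C(=O)[O-:8]>>COC[C@@H]([C@@H](OC)[C@@H](OC)c1cnc2cc(-c3ccc(C)cc3)nn2c1)[O:5][C:4](C)=O.CC(C)C(=O)[OH:8].CN(C)c1cc[n:6]cc1`. What struck the forecaster at first sight? The forecaster pictured the reactants as a tight ion pair. The isobutyrate was expected to lie against the positive acetyl dimethylaminopyridinium and close to the hydroxyl group of the substrate. The forecaster argued that this attraction should stabilise the reactants strongly. What would the barrier have to pay for, then? In the forecaster's view it should pay for distorting the planar acyl group and for partly giving up the localised charge of the carboxylate.

And what would ease the bill? The forecaster reasoned that the acyl carbon would be very electrophilic. It reasoned that the substituted pyridine would be a good leaving group once its ring had taken up the charge. It assumed that the base would be in place. The forecaster judged the overall change to be strongly downhill. The forecaster guessed a barrier from that balance.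

Now you turn to the proton. Where would you place it? The forecaster reasoned that an alcohol would be much less acidic than the carboxylic acid. It argued that the proton should then favour O8 once O5 developed alkoxide character, but that reason for the transfer was mistaken, since an alkoxide is a stronger base than a carboxylate. As O5 bonded to C4, the hydroxyl group should become much more acidic. The forecaster expected the proton to be shared at the transition state but closer to O8. The forecaster expected O5-H5 to be stretched well beyond its normal length and H5-O8 to be nearly formed. It guessed a length for each.

Now the calculation. The change drawn is an acyl transfer from an acyl pyridinium ion to an alcohol, with a carboxylate taking the proton. Behind both energies and geometries stands OrbMol v2, which is a neural network potential. The potential was fitted to ωB97M-V with def2-TZVPD. Each electronic energy carries a correction from a small network trained on like steps at the potential's target DFT level. For the energies, the measure is gas-phase electronic energy, from the path's first minimum; in that minimum the molecules form one complex. How do the two sides of the step compare? The step has a reaction energy that comes to -21.1 kcal/mol from the first minimum to the last, the products staying together as one complex. And how high is the climb? The computation gives a barrier that comes to 11.0 kcal/mol. The blind forecast of 9.0 kcal/mol for the barrier lies 2.0 kcal/mol under the calculated value. One conformer and arrangement of the partners was followed, and a lower one may exist.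

You can read the changes off the drawing: O5-C4 and H5-O8 form, while C4-N6 and O5-H5 break. For the language of the next lines, the Wiberg bond orders stem from GFN2-xTB.

Take the acetyl carbon, which is bonded to N6 in the reactant. There you find C4-N6 measuring 1.45 Å at the path's start. The saddle point has a C4-N6 distance of 1.51 Å in the transition structure and a bond order of 0.84 for C4-N6. What about the oxygen on the other side of C4? The saddle point shows O5-C4 measuring 2.02 Å at the transition state and a bond order of 0.29 for O5-C4, and the product has an O5-C4 distance of 1.35 Å at the path's product end.

Where is the proton, then? Begin with the hydroxyl group of the reactant, which has O5-H5 at 1.00 Å at the start of the path. The saddle point holds a bond order of 0.26 for O5-H5 in the transition state and an O5-H5 distance of 1.34 Å at the transition state. The guess of 1.30 Å for O5-H5 is 0.04 Å shorter than the calculated value.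

Now look at the carboxylic acid among the products, with an H5-O8 separation of 0.99 Å at the path's end. The computed saddle point has a bond order of 0.56 for H5-O8 at the saddle and an H5-O8 distance of 1.11 Å in the transition state. The guess of 1.14 Å for H5-O8 is 0.03 Å longer than the calculated value. Zero-point energy is missing from the electronic energies, while a hydrogen moves in this step. A hydrogen bond that is not drawn joins the former H5 to a bridging oxygen (three bonds from O5) at the end. The path ends with the pyridine off the carbon, and a shallow adduct in between cannot be ruled out at the reference level.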